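Which bonds have to be made in `C=C[N:3]=[N+:4]=[N-:2].COB(OC)[C:9]#[CH:6]>>C=C[n:3]1[n:4][n:2][cH:6][c:9]1B(OC)OC`, and how far apart do two kinds of calculation put its barrier?

As drawn, from left to right, this step is a 1,3-dipolar cycloaddition of an azide to an alkyne.

Two bonds have to be made, N3-C9 and N2-C6, and no bond has to break. Start with the azide: N3 is the nitrogen that carries the vinyl group, N4 stands in the middle of the chain with a formal positive charge, and N2 is the end of the chain with a formal negative charge. In the alkyne, C9 and C6 share the triple bond. C6 is the terminal carbon and bears a hydrogen, while C9 bears a boron atom with two methoxy groups on it. The drawing pairs the atoms this way: the vinyl-bearing N3 with the boron-bearing C9, and the chain end N2 with C6. What is new in the product is a five-membered ring of N3, N4, N2, C6 and C9, and the formal charges of the azide are gone. In that ring N3 bears the vinyl group, C9 the boron with its methoxy groups, and C6 its hydrogen.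

Gas phase, electronic energies, barriers from the complex of the two partners; the geometries come from B3LYP-D3(BJ)/def2-SVP. Between M06-2X/def2-TZVP and ωB97M-V/def2-TZVP this step's barrier moves by -2.4 kcal/mol: from 26.0 kcal/mol to 23.6 kcal/mol. Over 34 steps of the class, computed alike, that change has a median of -2.3 kcal/mol; its middle eight tenths run from -2.7 kcal/mol to -1.9 kcal/mol: this step lies inside that span. For a next step of this class computed alike, add the class's median to its barrier at M06-2X/def2-TZVP and allow 0.4 kcal/mol either way for the barrier at ωB97M-V/def2-TZVP: it held in eight of ten or more of these steps. Left as it stands, this step's 26.0 kcal/mol at M06-2X/def2-TZVP lies 2.4 kcal/mol from its barrier at ωB97M-V/def2-TZVP; the sum with the median, 23.7 kcal/mol, is 0.1 kcal/mol off, within the allowance. This step belongs to the 34 steps counted.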